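On seeing `C/[CH:3]=[C:7](/N)[C:5](=O)[C@@H:1](C)O` set beside `C[C@@H:1](O)[C@@H:3](C)[C:7](N)=[C:5]=O`, the forecaster thought of a thermal shift of a saturated carbon across a unit of three carbons. The drawn structures say this much. C1 bears a methyl group and a hydroxyl group and is joined to the carbonyl carbon C5. C5 is joined to C7, which carries the amino group, and C7 is joined to C3 by a double bond. In the product C1 stands on C3, C3-C7 has dropped to a single bond, and C5, C7 and the oxygen make up a cumulated chain. The bond C1-C5 breaks and the bond C1-C3 forms in the same step.

The forecaster reasoned that such a shift would find no comfortable cyclic arrangement. It pictured the migrating carbon bridging both termini at once, and it expected poor orbital overlap to make the barrier high in itself. The forecaster argued that the amino group would push electron density toward C3. It thought that the lone pair of the hydroxyl group could steady a partial positive charge on C1, so that the barrier should come out below that of a shift in a pure hydrocarbon. The forecaster judged that the reactant would be stabilised by its conjugation and that the product would give this up, so the step should cost energy. From this it inferred that the transition state would lie near the product. The forming bond was therefore expected to be somewhat shorter than the breaking bond, and both were expected to be stretched beyond an ordinary single bond.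

The geometry comes before any energy. At the saddle point the reacting atoms C1, C5, C7 and C3 close a ring of four atoms, and the path has a single stage. The bond that is given up starts with C1-C5 measuring 1.53 Å at the reactant end of the path. The optimised saddle point shows C1-C5 measuring 2.23 Å at the transition state. The forecast of 2.28 Å for C1-C5 is 0.05 Å longer than the calculated value and counts as a hit. For the new bond the same structure has C1-C3 measuring 2.42 Å. Regarding this distance, the forecast of 2.20 Å for C1-C3 is 0.22 Å shorter than the calculated value. Set side by side, C1-C5 at the transition state, 2.23 Å, is shorter than C1-C3, 2.42 Å. The guess that the forming bond would be shorter than the breaking bond does not hold. The structure is a true saddle point, with a single imaginary frequency of 639i cm-1.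

How far have the two bonds changed there? A convention is needed for that question: by bond order is meant the Wiberg bond order in the IAO basis, by charge the IAO charge, at B3LYP-D3(BJ)/def2-SVP. In these terms the saddle point carries a bond order of 0.33 for C1-C3 at the transition state and a bond order of 0.35 for C1-C5. Counted as progress, C1-C3 has covered 33% of the way to its product bond order, and C1-C5 has covered 63% of the way to its product bond order. The calculation adds that on average the two forming and breaking bonds stand at 48% of their change in bond order. As to where the saddle point lies along the path, the blind forecast that the transition state would be late does not hold: this is a central transition state.

The energies remain. One statement covers them: energies are given in electronic energy at ωB97M-V/def2-TZVP//B3LYP-D3(BJ)/def2-SVP in the gas phase, unless something else is named, and a barrier is counted from the minimum at the reactant end of the path. Between reactant and product the calculation finds a 12.7 kcal/mol reaction energy in electronic energy between the minima at the two ends of the path at ωB97M-V/def2-TZVP//B3LYP-D3(BJ)/def2-SVP in the gas phase. The climb to the four-membered saddle point comes out as a barrier of 90.2 kcal/mol in electronic energy above the minimum at the reactant end of the path at ωB97M-V/def2-TZVP//B3LYP-D3(BJ)/def2-SVP in the gas phase. The blind forecast of 46.0 kcal/mol for the barrier in electronic energy above the minimum at the reactant end of the path at ωB97M-V/def2-TZVP//B3LYP-D3(BJ)/def2-SVP in the gas phase lies 44.2 kcal/mol under the calculated value.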